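`C[Si](C)(C)[C:6]1=[CH:2][C:10](=[O:3])[C:8](=[O:5])[O:4]1`

As drawn, a trimethylsilyl group sits on C6 of the reactant, C6 is also bonded to the ring oxygen O4, and its neighbour C2 carries one hydrogen; the reaction reads `C[Si](C)(C)[C:6]1=[CH:2][C:10](=[O:3])[C:8](=[O:5])[O:4]1>>C[Si](C)(C)[C:6]([CH:2]=[C:10]=[O:3])=[O:4].[C-:8]#[O+:5]`. The step drawn here, read from left to right, is a loss of carbon monoxide from a furan-2,3-dione to an alpha-oxoketene. The ring of `C[Si](C)(C)[C:6]1=[CH:2][C:10](=[O:3])[C:8](=[O:5])[O:4]1` has five members, O4, C6, C2, C10 and C8, with a carbon-carbon double bond between C2 and C6 and two adjacent carbonyl groups, C10-O3 and C8-O5. C8 carries O5 and is held in the ring by O4 and by C10. Two bonds break, O4-C8 and C8-C10, and C8 leaves with O5 as `[C-:8]#[O+:5]`, in which C8-O5 is drawn as a triple bond with a formal minus charge on C8 and a formal plus charge on O5. In the open chain of `C[Si](C)(C)[C:6](=[O:4])[CH:2]=[C:10]=[O:3]`, O4-C6 rises to a double bond, on the carbon that bears the trimethylsilyl group. C2-C6 drops to a single bond and C10-C2 rises to a double bond. C10 carries double bonds to C2 and to O3 in this product. The structures are the gas-phase ones throughout, and a solvent model is laid on them in single-point calculations; each barrier stands above the reactant at its lowest located minimum; barriers are told in electronic energy, at B3LYP-D3(BJ)/def2-SVP. In the gas phase this step's barrier is 29.7 kcal/mol; in a conductor-like polarizable continuum model of acetonitrile it is 33.1 kcal/mol, a shift of +3.4 kcal/mol with the change of medium. With 368 steps of this class counted, a median shift of +3.1 kcal/mol is found, and a span of +1.8 kcal/mol to +3.7 kcal/mol for eight of ten; this step is one of the counted; it lies within that span. Should a further step of the class come up, the estimate of the barrier in the conductor-like model of acetonitrile is the value in the gas phase plus 3.1 kcal/mol; the margin on that is 1.3 kcal/mol, the span's greatest distance from the median; what the margin covers is the shift's spread among the counted steps, not a model's error. This step's barrier by the rule is 29.7 kcal/mol plus 3.1 kcal/mol, which is 32.8 kcal/mol; in the conductor-like model of acetonitrile the calculation finds 33.1 kcal/mol, so that 0.3 kcal/mol lies between the two, inside the margin; had nothing been added, 3.4 kcal/mol would lie between the two.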